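The question is how high the barrier is, and what the transition state looks like, for the step `N/[CH:8]=[CH:4]/[CH3:9].C/[N:2]=[CH:1]\N>>C[NH:2][CH:1](N)[CH:8](N)[CH:4]=[CH2:9]`.

At first sight the forecaster thought of a cyclic ene reaction of the imino type, with no intermediate on the way. Partner A is `[CH3:9]/[CH:4]=[CH:8]/N`, which bears C4, H9, C8 and C9, and partner B is `C/[N:2]=[CH:1]\N`, which bears C1 and N2.

The drawing gives the framework. In partner A, C8 carries an amino group and is doubly bonded to C4, and C4 is joined to the methyl carbon C9, which holds H9. In partner B, C1 carries an amino group and is doubly bonded to N2, and N2 bears a methyl group. Two bonds form, C1-C8 and N2-H9, and C9-H9 breaks. Along with these, C8-C4 drops to a single bond, C9-C4 rises to a double bond and C1-N2 drops to a single bond. The reacting atoms C1, N2, H9, C9, C4 and C8 make up a ring of six atoms.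

The forecaster reasoned that the two partners would be poorly matched. It argued that C1 would be a reluctant electrophile because the amino group on C1 and the methylated N2 would both push density into the double bond, though it was mistaken about N2, which is the electronegative end of that bond and draws density from C1. It thought that partner A would be most nucleophilic at C4 and not at C8, where the new bond would have to form. The amino group on C8 was thought to do little to ease attack at that carbon. The forecaster concluded that polar acceleration would be weak and that the step would behave like a largely neutral thermal process. It judged the height of the barrier from that weak match.

For the geometry, the forecaster pictured H9 shared between C9 and N2. It mistakenly took N2 to be a stronger base than a carbanion-like C9, when a carbanion is in fact the stronger base, and so reasoned that H9 should have moved a little past the midpoint toward N2. The C9-H9 bond should still have been substantially intact at that stage. The forecaster inferred from a partly formed C1-C8 bond and a shared hydrogen that the transition state would be central.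

The height of the climb is the next matter. Energies are given in electronic energy at ωB97M-V/def2-TZVP//B3LYP-D3(BJ)/def2-SVP in the gas phase, unless something else is named, and a barrier is counted from the complex of the two partners. The calculation gives a barrier in electronic energy above the complex of the two partners at ωB97M-V/def2-TZVP//B3LYP-D3(BJ)/def2-SVP in the gas phase that comes to 45.5 kcal/mol. The blind forecast of 38.0 kcal/mol for the barrier in electronic energy above the complex of the two partners at ωB97M-V/def2-TZVP//B3LYP-D3(BJ)/def2-SVP in the gas phase came out 7.5 kcal/mol too low. The balance of the whole step comes to a reaction energy of -2.1 kcal/mol in electronic energy between the minima at the two ends of the path at ωB97M-V/def2-TZVP//B3LYP-D3(BJ)/def2-SVP in the gas phase.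

Now the geometry of the saddle point, beginning with the bond that breaks. The optimised structures have C9-H9 measuring 1.10 Å at the reactant end of the path and C9-H9 measuring 1.55 Å at the transition state. The forecast of 1.35 Å for C9-H9 came out 0.20 Å too short. At the receiving atom the computed path has N2-H9 measuring 1.19 Å and N2-H9 measuring 1.02 Å at the product end of the path. As to this second distance, the blind forecast of 1.30 Å for N2-H9 at the transition state came out 0.11 Å too long. The new carbon-carbon bond appears on the same path with C1-C8 measuring 2.33 Å and C1-C8 measuring 1.56 Å at the product end of the path.

Bond orders and charges complete the description, and by bond order is meant the Wiberg bond order in the IAO basis, by charge the IAO charge, at B3LYP-D3(BJ)/def2-SVP. The saddle point carries a bond order of 0.28 for C1-C8 at the transition state, a bond order of 0.58 for N2-H9 and a bond order of 0.31 for C9-H9. The three bonds of the heavy-atom frame stand at a bond order of 1.48 for C8-C4, a bond order of 1.35 for C9-C4 and a bond order of 1.37 for C1-N2. The migrating hydrogen carries a charge of 0.14 e on H9 at the reactant end of the path and then a charge of 0.22 e on H9 at the transition state. The nitrogen that receives it carries a charge of -0.34 e on N2 at the reactant end of the path and then a charge of -0.31 e on N2 at the transition state.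

How far has each bond come at the saddle point? C1-C8 stands at 29% of its change in bond order, and N2-H9 stands at 63% of its change in bond order. For the bond being given up, C9-H9 stands at 67% of its change in bond order. The three forming and breaking bonds have made 53% of their change in bond order on average.

What remains is the look of the transition state as a whole. The blind forecast that the transition state would be central holds: the saddle point is central.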